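Notes to self on this step. In `C[CH:4]=[C:9]=O`, C4 carries a methyl group and a hydrogen and is double-bonded to C9, and C9 holds its unlabelled oxygen through a second double bond. In `CC(C)(C)C[CH:5]=[O:1]`, C5 carries a hydrogen and a methylene group, that methylene bears a tert-butyl group, and C5 is double-bonded to O1. In `C[C@H:4]1[C:9](=O)[O:1][C@H:5]1CC(C)(C)C` the methyl group still stands on C4 and the unlabelled oxygen is still double-bonded to C9.

Reading across the drawn structures: C4-C5 forms and C9-O1 forms, so two bonds form. C4-C9 drops to a single bond, and C5-O1 drops to a single bond. The product ring has four atoms: C4, C5, O1 and C9.

How high is the barrier to this step? And how far does the number differ from one level to another?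

The saddle point and the minima on both sides were optimised at B3LYP-D3(BJ)/def2-SVP, and every other level in these notes is a single point on those geometries. The level is B3LYP-D3(BJ)/def2-SVP in the gas phase and the energies are given in electronic energy, unless something else is named; a barrier is counted from the separated molecules.

I take the shifts before the barriers, one level at a time, beginning with the level that keeps the basis set and changes the density functional. With the basis set kept, going from B3LYP-D3(BJ)/def2-SVP to ωB97X-D/def2-SVP//B3LYP-D3(BJ)/def2-SVP, in electronic energy in the gas phase, raises the barrier, counted from the separated molecules, by 3.7 kcal/mol. With the basis set changed as well, going from B3LYP-D3(BJ)/def2-SVP to ωB97X-D/def2-TZVP//B3LYP-D3(BJ)/def2-SVP, in electronic energy in the gas phase, raises the barrier, counted from the separated molecules, by 6.5 kcal/mol. With a third basis set in place, going from B3LYP-D3(BJ)/def2-SVP to ωB97X-D/6-311+G(d,p)//B3LYP-D3(BJ)/def2-SVP, in electronic energy in the gas phase, raises the barrier, counted from the separated molecules, by 6.4 kcal/mol.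

Now the heights themselves, in the same order of levels. In the calculation this saddle point carries a barrier in electronic energy above the separated molecules at B3LYP-D3(BJ)/def2-SVP in the gas phase that comes to 18.9 kcal/mol. Next to it stands a barrier in electronic energy above the separated molecules at ωB97X-D/def2-SVP//B3LYP-D3(BJ)/def2-SVP in the gas phase that comes to 22.6 kcal/mol. Then comes a barrier in electronic energy above the separated molecules at ωB97X-D/def2-TZVP//B3LYP-D3(BJ)/def2-SVP in the gas phase that comes to 25.4 kcal/mol. The remaining single point gives a barrier in electronic energy above the separated molecules at ωB97X-D/6-311+G(d,p)//B3LYP-D3(BJ)/def2-SVP in the gas phase that comes to 25.3 kcal/mol.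

What about the two ends of the step? For the whole reaction the calculation has a reaction energy in electronic energy between the separate, relaxed molecules of the two sides at B3LYP-D3(BJ)/def2-SVP in the gas phase that comes to -34.1 kcal/mol. Next to it stands a reaction energy in electronic energy between the separate, relaxed molecules of the two sides at ωB97X-D/def2-SVP//B3LYP-D3(BJ)/def2-SVP in the gas phase that comes to -39.8 kcal/mol. Then comes a reaction energy in electronic energy between the separate, relaxed molecules of the two sides at ωB97X-D/def2-TZVP//B3LYP-D3(BJ)/def2-SVP in the gas phase that comes to -33.9 kcal/mol. The remaining single point gives a reaction energy in electronic energy between the separate, relaxed molecules of the two sides at ωB97X-D/6-311+G(d,p)//B3LYP-D3(BJ)/def2-SVP in the gas phase that comes to -34.2 kcal/mol.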